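Look at `O=[C:1](O)[NH:7][CH2:5][O:3]O` the way the forecaster did, with nothing but the drawing in hand. The forecaster pictured a shift across four centres, and it reasoned that the carboxyl group would pass from nitrogen to oxygen. The atoms in motion would close a small cycle, and the forecaster judged that this cycle should decide the cost. It argued that the angles at the carbonyl carbon and at the nitrogen would be compressed. It also thought that an oxygen tethered two atoms away could not approach the carbonyl carbon from a good direction.

What would help, in the forecaster's view? The forecaster reasoned that the carbonyl carbon should attract the incoming oxygen, and that its hydroxyl group could support the developing tetrahedral character. It thought that the peroxide oxygen would act both as a willing attacker and as a good leaving group from the methylene carbon. What would count against the reaction? The forecaster argued that an amide-type nitrogen should leave a carbonyl carbon poorly. It assumed that the methylene carbon would have only the nitrogen lone pair to support it once the oxygen departs. Weighing these, the forecaster expected a barrier of the kind it thought usual for thermal four-centre shifts. It expected the new carbon-oxygen bond to be present but long at the saddle point, and it expected the carbon-nitrogen bond to be stretched. With both changes pictured as running evenly, the forecaster concluded that the transition state should lie midway between the two ends.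

Now read the drawing yourself before any number arrives. The whole change is `O=[C:1](O)[NH:7][CH2:5][O:3]O>>[NH:7]=[CH2:5].O=[C:1](O)[O:3]O`. C1-O3 forms. N7-C1 breaks, and C5-O3 breaks as well. The fragments that leave are `[CH2:5]=[NH:7]` and `O=[C:1](O)[O:3]O`. The reacting atoms C1, N7, C5 and O3 make a ring of four atoms at the transition state.

Where does the incoming oxygen stand at the saddle point? The optimised structure has C1-O3 measuring 1.84 Å at the transition state, on the way to C1-O3 measuring 1.36 Å at the product end of the path. On that distance, the blind forecast of 1.90 Å for C1-O3 at the transition state came out 0.06 Å too long, which counts as a hit.

And the bond that ties the carbonyl carbon to nitrogen? It starts with N7-C1 measuring 1.37 Å at the reactant end of the path, and the saddle point shows N7-C1 measuring 1.54 Å at the transition state. The forecast of 1.80 Å for N7-C1 came out 0.26 Å too long.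

You still have the third bond of the ring to look at. The calculation finds C5-O3 measuring 1.41 Å at the reactant end of the path and then C5-O3 measuring 2.24 Å at the transition state.

How far has each bond come? You need a convention for that: charges are IAO charges and bond orders are Wiberg bond orders in the IAO basis, at B3LYP-D3(BJ)/def2-SVP. On this count, C1-O3 has covered 41% of the way to its product bond order at the transition state, and N7-C1 has covered 34% of the way to its product bond order. For the bond between the methylene carbon and the oxygen, C5-O3 has covered 73% of the way to its product bond order. The imine side of the ring carries a bond order of 1.63 for C5-N7. Over the ring as a whole, the three forming and breaking bonds have made 49% of their change in bond order on average. As to where the saddle point lies, the blind forecast that the transition state would be central holds: this is a central transition state.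

How high is the climb? A word on the bookkeeping comes before the answer: the level is M06-2X/def2-TZVP//B3LYP-D3(BJ)/def2-SVP in the gas phase and the energies are given in electronic energy, unless something else is named; a barrier is counted from the minimum at the reactant end of the path. The far end of the path lies at a reaction energy in electronic energy between the minima at the two ends of the path at M06-2X/def2-TZVP//B3LYP-D3(BJ)/def2-SVP in the gas phase that comes to 29.7 kcal/mol. Getting over the top of the four-atom ring costs a 72.8 kcal/mol barrier in electronic energy above the minimum at the reactant end of the path at M06-2X/def2-TZVP//B3LYP-D3(BJ)/def2-SVP in the gas phase. For that height, the blind forecast of 40.0 kcal/mol for the barrier in electronic energy above the minimum at the reactant end of the path at M06-2X/def2-TZVP//B3LYP-D3(BJ)/def2-SVP in the gas phase came out 32.8 kcal/mol too low.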